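Let me look at the ring first. `CCc1ccc([C:10]2=[CH:8][C:7](=[O:3])[C:5](=[O:4])[O:1]2)cc1` is the ethyl member, and I read a five-membered ring of O1, C5, C7, C8 and C10. C5 and C7 sit next to each other. Each carries a carbonyl oxygen, O4 on C5 and O3 on C7. C8 carries one hydrogen and a double bond to C10. C10 carries a benzene ring and is joined to O1.

Now the step: `CCc1ccc([C:10]2=[CH:8][C:7](=[O:3])[C:5](=[O:4])[O:1]2)cc1>>CCc1ccc([C:10]([CH:8]=[C:7]=[O:3])=[O:1])cc1.[C-:5]#[O+:4]`. I count two bonds that break, O1-C5 and C5-C7. C5 leaves with O4 as carbon monoxide, `[C-]#[O+]`, and O4-C5 rises to a triple bond. O1 stays on C10, and O1-C10 rises to a double bond. C8-C10 drops to a single bond. C7-C8 rises to a double bond. What remains is the open chain `CCc1ccc(C(=O)C=C=O)cc1`.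

What differs across the five members? Only the group on that benzene ring, opposite C10. The reacting atoms stay the same. I sort the members by what I see. The ethyl, difluoromethyl and formyl groups stand directly on the ring; the other two compounds of this kind are `O=C1C=C(c2ccc(C(F)F)cc2)OC1=O` and `O=Cc1ccc(C2=CC(=O)C(=O)O2)cc1`. The 4-bromophenyl and 4-cyanophenyl groups put a second benzene ring there, with the bromine or the cyano group opposite the link between the two rings: `O=C1C=C(c2ccc(-c3ccc(Br)cc3)cc2)OC1=O` and `N#Cc1ccc(-c2ccc(C3=CC(=O)C(=O)O3)cc2)cc1`.

What would the structures alone suggest? The forecaster reasoned that the differences would come from how the aryl ring feeds electron density into C10 or pulls it out. The forecaster pictured the ring conjugation coming apart on the way to the transition state. The forecaster argued that a donor would stabilize the reactant more than the loosened transition state and would raise the barrier. An acceptor should do the opposite. The forecaster judged that the formyl group would be the strongest acceptor and should give the lowest barrier. The difluoromethyl member should come next as a weaker acceptor. The forecaster reasoned that a substituent one ring further away would act more weakly. The 4-cyanophenyl member should fall below the 4-bromophenyl member. Both should lie between the difluoromethyl and ethyl members. The forecaster judged that ethyl would be the only group releasing electrons, and it expected that this member would sit highest.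

I need numbers now. What follows is electronic energy at ωB97M-V/def2-TZVP on geometries from B3LYP-D3(BJ)/def2-SVP in the gas phase wherever nothing else is named, with each barrier counted from the reactant at its lowest located minimum.

Now the barriers. The blind forecast that the barriers would rise in the order the formyl member, the difluoromethyl member, the 4-cyanophenyl member, the 4-bromophenyl member and the ethyl member stays open: the calculation does not settle it: in rising order of the barrier in electronic energy above the reactant at its lowest located minimum at ωB97M-V/def2-TZVP//B3LYP-D3(BJ)/def2-SVP in the gas phase: the formyl member, 27.7 kcal/mol, and the 4-cyanophenyl member, 27.8 kcal/mol, and the difluoromethyl member, 27.8 kcal/mol, and the 4-bromophenyl member, 28.1 kcal/mol, and the ethyl member, 28.5 kcal/mol, about the same. Across the five I get a range of 0.8 kcal/mol between the lowest and the highest value of the barrier in electronic energy above the reactant at its lowest located minimum at ωB97M-V/def2-TZVP//B3LYP-D3(BJ)/def2-SVP in the gas phase in the series.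

Next I ask about the reaction energy. I start at the ethyl compound and read a reaction energy of 14.8 kcal/mol in electronic energy between the separate, relaxed molecules of the two sides at ωB97M-V/def2-TZVP//B3LYP-D3(BJ)/def2-SVP in the gas phase for the ethyl member. The second ring with bromine carries a reaction energy of 14.3 kcal/mol in electronic energy between the separate, relaxed molecules of the two sides at ωB97M-V/def2-TZVP//B3LYP-D3(BJ)/def2-SVP in the gas phase for the 4-bromophenyl member. With the cyano group there, the calculation has a reaction energy of 14.0 kcal/mol in electronic energy between the separate, relaxed molecules of the two sides at ωB97M-V/def2-TZVP//B3LYP-D3(BJ)/def2-SVP in the gas phase for the 4-cyanophenyl member. I write down a reaction energy of 13.9 kcal/mol in electronic energy between the separate, relaxed molecules of the two sides at ωB97M-V/def2-TZVP//B3LYP-D3(BJ)/def2-SVP in the gas phase for the difluoromethyl member. Then comes a reaction energy of 13.7 kcal/mol in electronic energy between the separate, relaxed molecules of the two sides at ωB97M-V/def2-TZVP//B3LYP-D3(BJ)/def2-SVP in the gas phase for the formyl member.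

Now the saddle point itself. By bond order is meant the Wiberg bond order in the IAO basis, at B3LYP-D3(BJ)/def2-SVP. I look at the two breaking bonds. I read 2.07 Å for O1-C5 and 2.09 Å for C5-C7 at the transition state of the ethyl member. Next stands 2.07 Å for O1-C5 and 2.08 Å for C5-C7 at the transition state of the 4-bromophenyl member, then 2.08 Å for O1-C5 and 2.08 Å for C5-C7 at the transition state of the 4-cyanophenyl member. 2.07 Å for O1-C5 and 2.07 Å for C5-C7 at the transition state of the difluoromethyl member and 2.08 Å for O1-C5 and 2.07 Å for C5-C7 at the transition state of the formyl member complete the set.

How evenly do those two bonds go? I take a synchronicity of 0.88 at the transition state of the ethyl member, a synchronicity of 0.88 at the transition state of the 4-bromophenyl member and a synchronicity of 0.88 at the transition state of the 4-cyanophenyl member. Beside them stand a synchronicity of 0.87 at the transition state of the difluoromethyl member and a synchronicity of 0.87 at the transition state of the formyl member.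

How far have they come? On average the two breaking bonds stand at 68% of their change in bond order at the transition state of the ethyl member. Next, on average the two breaking bonds stand at 67% of their change in bond order at the transition state of the formyl member.

Which of the two has moved on? At the transition state of the ethyl member, O1-C5 is further along than C5-C7. At the transition state of the difluoromethyl member, C5-C7 is less advanced than O1-C5. At the transition state of the formyl member, O1-C5 is further along than C5-C7.

And the place of the saddle point on the path? The transition state is late in all five members.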